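The reactant side is a single open chain: an alkene whose two carbons each carry an amino group, one of them a hydroxyl group as well, the other a methylene group that ends in an aldehyde. The labelled reaction is `N/[C:1](O)=[C:8](/N)[CH2:9][CH:7]=O>>N[C:1](O)([CH:7]=O)[C:8](N)=[CH2:9]`. As drawn, the formyl group changes its place along the chain: C1-C7 forms and C9-C7 breaks, and the reacting atoms make a ring of four atoms at the transition state.

Reactant end of the path, transition state, product end: in that order, the labelled atoms' IAO charges, at B3LYP-D3(BJ)/def2-SVP, in e: C7 0.27, 0.17, 0.26; C9 -0.30, -0.32, -0.41; C8 0.03, 0.19, 0.11; C1 0.21, 0.25, 0.26.

C7 is the carbonyl carbon of the migrating aldehyde group, and among the labelled atoms C7 has become more negative by 0.10 e on the way to the transition state, more than any other. C8 is the alkene carbon that bears one amino group and the methylene group; on the way to the transition state C8 has become more positive by 0.16 e: the largest such shift among the labelled atoms.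

The Wiberg bond orders (IAO basis, at B3LYP-D3(BJ)/def2-SVP) of the bonds that change, again at the reactant end of the path, the transition state and the product end: C1-C7 0.02, 0.63, 0.91; C9-C7 1.00, 0.74, 0.02; C9-C8 1.01, 1.10, 1.78; C1-C8 1.68, 1.04, 0.94.

The formyl carbon is held by the methylene group in the reactant and by the hydroxyl-bearing carbon in the product, and among the bonds that form or break the one furthest along at the transition state is C1-C7, which forms, at 69% of its change in bond order; the one least far along is C9-C7, which breaks, at 27%. C1-C7 makes up 57% of the stretching of the two forming and breaking bonds in the transition state's imaginary mode (403i cm-1): the largest share. The Wiberg orders of an atom's own changing bonds, summed at the reactant end of the path, then at the transition state, then at the product end: C7 (C1-C7 and C9-C7): 1.02, 1.37, 0.93, with its highest value at the transition state; C8 (C9-C8 and C1-C8): 2.69, 2.14, 2.72, with its lowest value at the transition state.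

For this transfer of the aldehyde group from the methylene carbon to the carbon with the amino and hydroxyl groups, the calculation finds a 35.0 kcal/mol barrier in electronic energy above the minimum at the reactant end of the path at ωB97M-V/def2-TZVP//B3LYP-D3(BJ)/def2-SVP in the gas phase.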